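`COC(=O)c1ccc([C:9]#[N+:8][N-:3][C:2](OC)=[O:7])cc1`

Reading the drawing, for my own later use. C9 carries a benzene ring, and that ring has a methyl ester at the position para to C9. C2 carries a methoxy group and is double-bonded to O7, its carbonyl oxygen. Between these two carbons stand two nitrogens, N8 on the C9 side and N3 on the C2 side. N8 has the formal plus charge and N3 the formal minus charge. Neither nitrogen carries a substituent. The step with its labels runs `COC(=O)c1ccc([C:9]#[N+:8][N-:3][C:2](OC)=[O:7])cc1>>COC(=O)c1ccc(-[c:9]2[o:7][c:2](OC)[n:3][n:8]2)cc1`.

As drawn, from left to right, this step is a ring closure of an N-acyl nitrile imine to a 1,3,4-oxadiazole. The ring closes through the carbonyl oxygen of the alkoxycarbonyl group on nitrogen, not through that group's alkoxy oxygen.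

Now the step, atom by atom. The reactant `CO[C:2](=[O:7])[N-:3][N+:8]#[C:9]c1ccc(C(=O)OC)cc1` is an open chain at this end of the molecule: C9, N8, N3, C2 and O7 stand in a row, with C9 triple-bonded to N8. The product `COC(=O)c1ccc(-[c:9]2[n:8][n:3][c:2](OC)[o:7]2)cc1` has a five-membered ring with one oxygen, two nitrogens and two carbons in it. Going round, that ring runs O7, C2, N3, N8, C9 and back to O7.

One new bond closes it: C9-O7 forms, joining the two ends of the chain. No bond breaks. Each atom of the chain keeps the neighbours it had, and the two end atoms gain each other.

The rest is a shift of bond types within the chain. C2-O7 drops to a single bond. N3-C2 rises to a double bond. C9-N8, drawn triple in the reactant, is drawn double in the usual picture of the product's ring. The bond between the two nitrogens is drawn single on both sides. The product carries no formal charges.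

The groups stay on their atoms. In the product, C9 is bonded to O7, N8 and the benzene ring. C2 is bonded to O7, N3 and the oxygen of the methoxy group. The benzene ring and its ester are drawn alike on both sides, and so is the methoxy group.

Counted from the minimum at the reactant end of the path, the energies are electronic, at B3LYP-D3(BJ)/def2-SVP in the gas phase; how far a bond has come is measured by the share made of its change in Wiberg bond order from end to end of the path. This step's barrier is 8.9 kcal/mol and its reaction energy -24.5 kcal/mol. The saddle point has C9-O7 at 2.23 Å (bond order 0.23). The forming bond has come 20% of its way at the saddle point; the 101 steps of its class computed alike show a median of 16%, eight of ten between 15% and 17%: this step lies over the upper end of that span. These steps split at their median reaction energy, -31.7 kcal/mol: the more downhill half has its saddle points at a median of 16%, the other half at 16%: within a point of each other: in this class the two halves do not part; this step is of the less downhill half. Over 167 classes computed alike the classes' saddle points lie at a median of 26% in the most downhill third of the classes, by their median reaction energies (-107.9 kcal/mol to -35.0 kcal/mol), of 39% in the middle third and of 51% in the third at the uphill end (-7.8 kcal/mol to +38.4 kcal/mol); this step's class, at -31.7 kcal/mol, stands in the middle third; for related steps textbooks know this direction, the more downhill the earlier the saddle point, as the Hammond postulate. In this step's class the bonds have come within one point of the class's median in eight of ten or more of the steps: so much to allow for on a next step of the class. This step's reaction energy is better taken from ωB97M-V/def2-TZVP, which on the same geometries gives -33.6 kcal/mol. At ωB97M-V/def2-TZVP the median reaction energy for this step's class would be about -41 kcal/mol in place of -31.7 kcal/mol.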